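Begin with me at the reactant end of the path, with the two molecules as drawn. The step on the board today is `CC[C:4]#[N+:3][N-:7]C.c1ccc([C:8]#[CH:2])nc1>>CC[c:4]1[n:3][n:7](C)[cH:2][c:8]1-c1ccccn1`. The step drawn here, read from left to right, is a 1,3-dipolar cycloaddition of a nitrile imine to an alkyne.

Take the left-hand molecule, `CC[C:4]#[N+:3][N-:7]C`. Its chain runs from C4 through N3 to N7. C4 carries an ethyl group and is drawn with a triple bond to N3. N3 holds the formal positive charge. N7 holds the formal negative charge and carries a methyl group. Now the other molecule, `c1ccc([C:8]#[CH:2])nc1`. C8 and C2 are joined by a triple bond. C8 carries the pyridine ring, attached through the ring carbon next to the ring nitrogen, and C2 carries a hydrogen.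

The product is `CC[c:4]1[n:3][n:7](C)[cH:2][c:8]1-c1ccccn1`. Its new ring has five members, three carbons and two nitrogens. Walk round that ring and you meet C4, N3, N7, C2 and C8 in turn. Two bonds form: C4-C8 joins one end of the chain to C8, and N7-C2 joins the other end to C2. The ethyl group stays on C4, the methyl group on N7 and the pyridine ring on C8.

You will want to follow two things as we go: where the transition state lies on the path, and how the timing of the two new bonds runs.

Two conventions come in here, ahead of any number. Unless something else is named, an energy here is an electronic energy at B3LYP-D3(BJ)/def2-SVP in the gas phase and a barrier is counted from the complex of the two partners. Bond orders are Wiberg bond orders in the IAO basis and charges are IAO charges.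

Put your eye on C4-C8 and N7-C2: once 1% of the stretch of the path in which the bonds change lies behind, the electronic energy at B3LYP-D3(BJ)/def2-SVP in the gas phase has come to 9.1 kcal/mol above the complex of the two partners; C4-C8 measures 2.69 Å (bond order 0.06), N7-C2 measures 2.55 Å (0.09).

Where does the transition state lie? The transition state lies at 22% of the stretch of the path in which the bonds change. How high is it? The calculation gives a barrier of 11.3 kcal/mol in electronic energy above the complex of the two partners at B3LYP-D3(BJ)/def2-SVP in the gas phase, and right beside it stands a barrier of 12.1 kcal/mol in electronic energy above the complex of the two partners at ωB97M-V/def2-TZVP//B3LYP-D3(BJ)/def2-SVP in the gas phase. How far have the bond changes come at that saddle point? Judged by how far the bond changes have come at the transition state, 15% on average (under 40% early, over 60% late), the transition state is early; the per cent of the stretch says where it lies on the way, which is another measure.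

Stay with the same atoms, C4, C8, N7 and C2: once 25% of the stretch of the path in which the bonds change lies behind, the electronic energy at B3LYP-D3(BJ)/def2-SVP in the gas phase has come to 11.2 kcal/mol above the complex of the two partners; C4-C8 measures 2.41 Å (bond order 0.20), N7-C2 measures 2.27 Å (0.26).

The point at 25% of that stretch is not the path's end: its energy stands 115.8 kcal/mol above the minimum at the product end of the path. The step as drawn comes out with a -104.6 kcal/mol reaction energy in electronic energy between the minima at the two ends of the path at B3LYP-D3(BJ)/def2-SVP in the gas phase.

The path runs in one stage. Do C4-C8 and N7-C2 change together or one after the other? Along the path N7-C2 and C4-C8 change together. And at what point has each of the two made half of its change? C4-C8 has made half of its change by 52% of the stretch of the path in which the bonds change, and N7-C2 has made half of its change by 51% of that stretch.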